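Question: how high is the barrier for the addition of `CO[C:3](C)=[C:9]=O` to `COC[CH:5]=[O:1]`, and how does that number depend on the kind of energy, the level and the medium?

C3 carries a methoxy group and a methyl group and is doubly bonded to C9, which also bears a doubly bonded oxygen. C5 is an aldehyde carbon with a hydrogen and a methoxymethyl group, and O1 is its carbonyl oxygen. C3-C5 forms and C9-O1 forms, while C3-C9 drops to a single bond and C5-O1 drops to a single bond. The product `COC[C@H]1OC(=O)[C@]1(C)OC` holds a four-membered ring.

From the structures one would expect the methoxy group to make C3 a better nucleophile toward C5. The forecaster reasoned that the same group would also steady the ketene and blunt part of that gain, but that premise is mistaken, as an alkoxy group destabilises a ketene. The forecaster argued that closing a four-membered ring through an awkward approach would cost energy. The forecaster expected a clearly downhill reaction because two pi bonds are traded for two sigma bonds. It expected the four-membered ring and the new quaternary carbon at C3 to give part of that back.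

The energies come next: the level is ωB97M-V/def2-TZVP//B3LYP-D3(BJ)/def2-SVP in the gas phase and the energies are given in electronic energy, unless something else is named; a barrier is counted from the separated molecules. The calculation finds a 14.5 kcal/mol barrier in electronic energy above the separated molecules at ωB97M-V/def2-TZVP//B3LYP-D3(BJ)/def2-SVP in the gas phase. The blind forecast of 27.0 kcal/mol for the barrier in electronic energy above the separated molecules at ωB97M-V/def2-TZVP//B3LYP-D3(BJ)/def2-SVP in the gas phase was 12.5 kcal/mol too high. For the step as a whole, the computed value is a -44.9 kcal/mol reaction energy in electronic energy between the separate, relaxed molecules of the two sides at ωB97M-V/def2-TZVP//B3LYP-D3(BJ)/def2-SVP in the gas phase. The blind forecast of -28.0 kcal/mol for the reaction energy in electronic energy between the separate, relaxed molecules of the two sides at ωB97M-V/def2-TZVP//B3LYP-D3(BJ)/def2-SVP in the gas phase was 16.9 kcal/mol too high.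

The answer now moves through the kinds of energy. Zero-point energy brings the step to a 16.3 kcal/mol barrier in electronic energy with zero-point energy above the separated molecules at ωB97M-V/def2-TZVP//B3LYP-D3(BJ)/def2-SVP in the gas phase. The enthalpy of activation is the heat content of the saddle point minus that of the separated molecules, with zero-point and thermal terms included. This quantity appears as a 15.4 kcal/mol barrier in enthalpy above the separated molecules at ωB97M-V/def2-TZVP//B3LYP-D3(BJ)/def2-SVP in the gas phase. The step to free energy leads to a 29.9 kcal/mol barrier in free energy (harmonic, 1 atm) above the separated molecules at ωB97M-V/def2-TZVP//B3LYP-D3(BJ)/def2-SVP in the gas phase. Treating the low modes separately gives a 30.2 kcal/mol barrier in free energy (low modes after Grimme, 1 atm) above the separated molecules at ωB97M-V/def2-TZVP//B3LYP-D3(BJ)/def2-SVP in the gas phase. A change of standard state leads to a 28.0 kcal/mol barrier in free energy (harmonic, 1 M) above the separated molecules at ωB97M-V/def2-TZVP//B3LYP-D3(BJ)/def2-SVP in the gas phase. Combining that standard state with the low-mode treatment gives a 28.4 kcal/mol barrier in free energy (low modes after Grimme, 1 M) above the separated molecules at ωB97M-V/def2-TZVP//B3LYP-D3(BJ)/def2-SVP in the gas phase.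

The same geometries allow a comparison of levels: on the geometries optimised at B3LYP-D3(BJ)/def2-SVP, the saddle point's and those of the minima on both sides, the barrier in electronic energy above the separated molecules in the gas phase comes to 9.7 kcal/mol at B3LYP-D3(BJ)/def2-SVP, 8.6 kcal/mol at PBE0-D3(BJ)/def2-SVP, 15.7 kcal/mol at ωB97X-D/6-311+G(d,p) and 14.5 kcal/mol at ωB97M-V/def2-TZVP. Measured against the level of the geometry, in electronic energy in the gas phase, the change from B3LYP-D3(BJ)/def2-SVP to PBE0-D3(BJ)/def2-SVP//B3LYP-D3(BJ)/def2-SVP lowers the barrier, counted from the separated molecules, by 1.1 kcal/mol. Likewise, in electronic energy in the gas phase, the change from B3LYP-D3(BJ)/def2-SVP to ωB97X-D/6-311+G(d,p)//B3LYP-D3(BJ)/def2-SVP raises the barrier, counted from the separated molecules, by 6.0 kcal/mol.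

Solvent models come last. For the polar medium, going from the gas phase to a conductor-like polarizable continuum model of acetonitrile at B3LYP-D3(BJ)/def2-SVP, in electronic energy, raises the barrier, counted from the separated molecules, by 1.9 kcal/mol. Going from the gas phase to the SMD (solvation model based on density) continuum model of acetonitrile at B3LYP-D3(BJ)/def2-SVP, in electronic energy, raises the barrier, counted from the separated molecules, by 1.8 kcal/mol. Going from the gas phase to the SMD (solvation model based on density) continuum model of toluene at B3LYP-D3(BJ)/def2-SVP, in electronic energy, raises the barrier, counted from the separated molecules, by 1.4 kcal/mol.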